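`[N-:8]=[N+:2]=[O:4].COC(=O)[C:7]1=[CH:9]C(=O)C=CC1=O`
`[N-:8]=[N+:2]=[O:4].COC(=O)C1=CC(=O)[CH:3]=[CH:6]C1=O`

How does nitrous oxide, `[N-:8]=[N+:2]=[O:4]`, add to the quinone `COC(=O)C1=CC(=O)C=CC1=O`, and which of its possible paths comes out with the lowest barrier?

Good question, and the drawing already tells us a lot. The six-membered ring holds two ring carbonyls and two carbon-carbon double bonds. The ester group sits on C7, whose double bond runs to C9, a ring carbon with one hydrogen. C9 is joined to one ring carbonyl and C7 to the other. The other double bond, C3-C6, has one hydrogen on each carbon. C3 stands beside the carbonyl attached to C9, and C6 stands beside the carbonyl attached to C7.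

The dipole offers two ends, the terminal nitrogen N8 and the oxygen O4, with N2 between them. Either end can go to either carbon of either double bond. That gives four paths, and two bonds form in each. Path 1 joins O4 to C7 and N8 to C9, giving `COC(=O)[C@@:7]12[O:4][N:2]=[N:8][C@@H:9]1C(=O)C=CC2=O`. Path 2 uses the same double bond with O4 to C9 and N8 to C7, giving `COC(=O)[C@:7]12[N:8]=[N:2][O:4][C@H:9]1C(=O)C=CC2=O`. Path 4 joins O4 to C6 and N8 to C3, giving `COC(=O)C1=CC(=O)[C@@H:3]2[N:8]=[N:2][O:4][C@@H:6]2C1=O`. Path 3 joins O4 to C3 and N8 to C6, giving `COC(=O)C1=CC(=O)[C@@H]2ON=N[C@@H]2C1=O`. In all four, the reacting atoms form a ring of five atoms at the transition state.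

The forecaster reasoned that N8 would be the nucleophilic end of the dipole (probably a mistake, as in nitrous oxide that role usually falls to the oxygen) and that the best acceptor carbon would decide the matter. It reasoned that the ester on C7 would make C9 the most electrophilic carbon. The forecaster expected that path 1 would have the lowest barrier. From its premise about the dipole, the forecaster judged that path 2 would fight the polarity by sending N8 to C7, and it expected that this path would have the highest barrier. The forecaster thought that C3-C6 would be less activated than C7-C9, and it expected that both of its paths would come above path 1. The forecaster reasoned that the ester would pull on the ring carbonyl next to C7, and it expected that C3 would be the better acceptor for N8. The forecaster expected that path 4 would have a barrier below that of path 3.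

Energies are given in electronic energy at ωB97M-V/def2-TZVP//B3LYP-D3(BJ)/def2-SVP in the gas phase, unless something else is named, and a barrier is counted from the separated molecules. On the ranking, the blind forecast that the barriers would rise in the order path 1, path 4, path 3 and path 2 does not hold: in rising order of the barrier in electronic energy above the separated molecules at ωB97M-V/def2-TZVP//B3LYP-D3(BJ)/def2-SVP in the gas phase: path 4, 29.5 kcal/mol, and path 2, 29.6 kcal/mol, and path 3, 29.6 kcal/mol, about the same; path 1, 31.0 kcal/mol.

Take the paths in pairs. Start with the two across C3-C6: the barrier in electronic energy above the separated molecules at ωB97M-V/def2-TZVP//B3LYP-D3(BJ)/def2-SVP in the gas phase of path 3 and that of path 4 lie 0.1 kcal/mol apart, which counts as about the same. Path 4 and path 3 lie too close to name a winner. Now bring in the ester-bearing double bond: the barrier in electronic energy above the separated molecules at ωB97M-V/def2-TZVP//B3LYP-D3(BJ)/def2-SVP in the gas phase of path 2 and that of path 4 lie 0.1 kcal/mol apart, which counts as about the same. One gap remains: the barrier in electronic energy above the separated molecules at ωB97M-V/def2-TZVP//B3LYP-D3(BJ)/def2-SVP in the gas phase of path 1 lies 1.5 kcal/mol above that of path 4.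

What about the end points of the four paths? The calculation gives a reaction energy on path 1 of -2.2 kcal/mol in electronic energy between the separate, relaxed molecules of the two sides at ωB97M-V/def2-TZVP//B3LYP-D3(BJ)/def2-SVP in the gas phase. Next comes a reaction energy on path 2 of -0.5 kcal/mol in electronic energy between the separate, relaxed molecules of the two sides at ωB97M-V/def2-TZVP//B3LYP-D3(BJ)/def2-SVP in the gas phase. Then there is a reaction energy on path 4 of -1.7 kcal/mol in electronic energy between the separate, relaxed molecules of the two sides at ωB97M-V/def2-TZVP//B3LYP-D3(BJ)/def2-SVP in the gas phase. The remaining product has a reaction energy on path 3 of -1.4 kcal/mol in electronic energy between the separate, relaxed molecules of the two sides at ωB97M-V/def2-TZVP//B3LYP-D3(BJ)/def2-SVP in the gas phase.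

And what do the transition states look like? The charges are IAO charges and the bond orders are of Wiberg's kind, in the IAO basis, at B3LYP-D3(BJ)/def2-SVP. The transition state is central in all four paths. Now take the new bonds one pair at a time. O4-C7 has made 36% of its change in bond order at the transition state of path 1, and N8-C9 has made 55% of its change in bond order. At the transition state of path 1, O4-C7 is less advanced than N8-C9. With N8 and O4 swapped on that double bond, O4-C9 has made 48% of its change in bond order at the transition state of path 2, and N8-C7 has made 48% of its change in bond order. Moving to the other double bond, O4-C6 has made 42% of its change in bond order at the transition state of path 4, and N8-C3 has made 50% of its change in bond order. With N8 and O4 swapped there, O4-C3 has made 42% of its change in bond order at the transition state of path 3, and N8-C6 has made 51% of its change in bond order.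

The carbons that receive the two ends of the dipole can be compared as well. The ester-bearing double bond has C7 with a charge of -0.03 e at the transition state of path 1 and C9 with a charge of -0.14 e. Swapping the ends there brings C9 with a charge of -0.07 e at the transition state of path 2 and C7 with a charge of -0.09 e. The other double bond has C6 with a charge of -0.10 e at the transition state of path 4 and C3 with a charge of -0.16 e. Swapping the ends there brings C3 with a charge of -0.10 e at the transition state of path 3 and C6 with a charge of -0.16 e.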